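In `C[Si](C)(C)C[C:9]1=[CH:3][C:7](=O)[C@@H:4]1C>>C[Si](C)(C)C/[C:9](=[CH:4]/C)[CH:3]=[C:7]=O`, C7-C4 breaks and the four-membered ring opens; C3-C9 drops to a single bond, C7-C3 rises to a double bond, and C9-C4 rises to a double bond. The reactant is a ring ketone of four carbons, with the carbonyl oxygen on C7 and the ring's double bond joining C3 and C9. C3 stands between C7 and C9 and carries one hydrogen. C9 bears a trimethylsilylmethyl group, whose methylene carbon links the ring to a silicon atom with three methyl groups on it. C4, the stereocentre of the reactant, stands between C7 and C9 and bears one hydrogen and one methyl group. The product is an open chain with no ring left in it. C7 now has two double bonds, one to its oxygen and one to C3, and it is joined to C4 no more. C4 now bears its hydrogen and methyl group on a stereogenic double bond to C9.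

This reaction's class has a card (a summary in numbers, counted over reactions of one class), which rests on 40 reactions of our own computing; each is, as drawn, an electrocyclic ring opening of a cyclobutenone to a vinylketene; these reactions all start from a 4-methylcyclobutenone with a group at position 3; of each the card counts the path that forms the new stereogenic double bond in the (E) form. Electronic energies throughout, at ωB97M-V/def2-TZVP//B3LYP-D3(BJ)/def2-SVP in the gas phase; barriers are measured from the minimum at the reactant end of the path. On the card the middle eight tenths of the barriers run from 28.8 kcal/mol to 32.1 kcal/mol, around a median of 31.4 kcal/mol. The card checks itself: one member is left out and estimated by the median of the rest, and so each in turn; the mean miss is 1.0 kcal/mol, and for 78% of the members the estimate comes within two kcal/mol. For this reaction the estimate, the median of the other members, is 31.4 kcal/mol. Calculated, this reaction's barrier is 31.8 kcal/mol. Held against the range that eight in ten of the card's barriers fill, this barrier lies inside it. The estimate missed by 0.4 kcal/mol, too low; that is smaller than the card's mean error of 1.0 kcal/mol. At the saddle point, C7-C4 measures 2.09 Å to 2.14 Å in eight of ten of the card's reactions, 2.11 Å by the card's estimate and 2.12 Å in the calculation.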